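Bonds to make and break, by label, in `COc1ccc([C:2](=O)[O:4]/[C:8](C)=[N:6]/C)cc1>>COc1ccc([C:2](=O)[N:6](C)[C:8](C)=[O:4])cc1`: N6-C2 has to be made and O4-C2 has to be broken.

The step drawn here, read from left to right, is a Mumm rearrangement.

The left-hand molecule is an open chain of four reacting atoms, C2, O4, C8 and N6, in that order, attached to a benzene ring at C2. C2 is a carbonyl carbon: it carries its own doubly bonded oxygen, the ring and O4. The ring has a methoxy group para to C2. O4 is the link between two carbons, C2 and C8. C8 carries a methyl group and is double-bonded to N6, and N6 carries a methyl group of its own. Across the C8-N6 double bond, as drawn, the methyl on N6 stands opposite O4 and on the same side as the methyl on C8. In this molecule, O4 and C8 stand between C2 and N6.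

On the way to the right-hand molecule, C2 passes from O4 to N6. C8-O4 rises to a double bond, which makes O4 the carbonyl oxygen of C8. C8-N6 drops to a single bond. N6 then has three single bonds, to C2, to C8 and to its methyl group. The product is an imide, with a para-methoxybenzoyl group and an acetyl group on the same nitrogen, and it is an isomer of the reactant.

The barriers told here are electronic energies, all at B3LYP-D3(BJ)/def2-SVP; a solvent model enters by single points alone, on the geometries optimised in the gas phase; every barrier is taken from the reactant at its lowest located minimum.

This step's barrier is 20.3 kcal/mol in a conductor-like polarizable continuum model of acetonitrile and 19.9 kcal/mol in the SMD (solvation model based on density) continuum model of acetonitrile: the change of model shifts the barrier by -0.4 kcal/mol.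

In the class as counted, 155 steps, the same change of model shifts the barrier by -0.5 kcal/mol in the median, and by -0.8 kcal/mol to -0.3 kcal/mol in eight of ten; this step is one of the counted; it lies within that span.

With a further step of the class in view, the barrier in the SMD model of acetonitrile is estimated as the one in the conductor-like model of acetonitrile less 0.5 kcal/mol; that estimate has a margin of 0.3 kcal/mol, the farthest that the span runs from its median; that margin is on the change of model alone; more than half of the median shift is margin here (0.3 kcal/mol of 0.5 kcal/mol): the direction carries to a further step, the size much less so.

For the step at hand, 20.3 kcal/mol less 0.5 kcal/mol gives 19.8 kcal/mol; the calculation in the SMD model of acetonitrile gives 19.9 kcal/mol; the gap, 0.1 kcal/mol, lies inside the margin; without the 0.5 kcal/mol of the rule the gap is 0.4 kcal/mol.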